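Student: Looking only at two structures, how close can someone come to the barrier and to the shape of the transition state?

Tutor: Let us follow one forecaster through one case. The forecaster thought of charge on seeing `C1CC1[NH2+:8][BH3-:9].C1CC1[N:6]=[CH2:5]>>C1CC1[NH:8][BH2:9].C1CC1[NH:6][CH3:5]`: a negative boron and a positive nitrogen should both be neutralised as the products form.

As drawn, from left to right, this step is a transfer of two hydrogens from an amine borane to an imine. Partner A is `[BH3-:9][NH2+:8]C1CC1`, which bears H9, H8, N8 and B9, and partner B is `[CH2:5]=[N:6]C1CC1`, which bears C5 and N6.

Before any forecast, read the drawing slowly. Each nitrogen carries a cyclopropyl ring, a ring of three carbons. In partner A, N8 bears H8 and B9 bears H9. In partner B, C5 and N6 are joined by a double bond. Two bonds form, H8-N6 and H9-C5, and two break, H8-N8 and B9-H9. C5-N6 drops to a single bond.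

Now the reasoning from those structures. The forecaster reasoned that H9 would be hydridic and that H8 would be protic. It argued that a weak boron-hydrogen bond and a polarized nitrogen-hydrogen bond would give way to a strong carbon-hydrogen bond and a normal amine nitrogen-hydrogen bond. The forecaster concluded that this large driving force would push the transition state toward the reactant side. The transition state should therefore lie early. The forecaster expected the hydride to lead, because the boron-hydrogen bond would be weak and the imine carbon would be a good acceptor. The proton would then still be mostly attached to N8. H9-C5 should therefore be moderately stretched at the transition state, and H8-N8 should be only slightly elongated. The barrier should be low, since a cyclic transfer between partners of favourable polarity would cost little.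

Let us turn to the calculation, beginning with the saddle point itself. The calculation locates it with a single imaginary frequency of 1279i cm-1. The path has a single stage.

What do the bonds look like there? For the hydrogen arriving at C5, the optimised structure has H9-C5 measuring 1.11 Å at the product end of the path and H9-C5 measuring 1.48 Å at the transition state. The forecast of 1.45 Å for H9-C5 proved 0.03 Å too short, which counts as a hit.

Now look at the nitrogen of partner A, where the path opens with H8-N8 measuring 1.04 Å at the reactant end of the path and the saddle point has H8-N8 measuring 1.23 Å at the transition state. The forecast of 1.12 Å for H8-N8 proved 0.11 Å too short.

The remaining two bonds stand at H8-N6 measuring 1.35 Å and B9-H9 measuring 1.37 Å. Which atoms take part in the motion across the saddle? Of the stretching of the four forming and breaking bonds in the imaginary mode, H8-N6 makes up 41%, and of the stretching of the four forming and breaking bonds in the imaginary mode, H8-N8 makes up 38%.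

How far have the bonds come at this point? Bond orders are Wiberg bond orders in the IAO basis and charges are IAO charges, at B3LYP-D3(BJ)/def2-SVP. The bond order of H8-N6 at the transition state, 0.38, and that of H9-C5, 0.38, are about the same. Between the heavier atoms, the structure carries a bond order of 1.43 for C5-N6 at the transition state and a bond order of 0.92 for B9-N8. Around H8, H8-N8 stands at 36% of its change in bond order, and H8-N6 stands at 36% of its change in bond order. Around H9, B9-H9 stands at 43% of its change in bond order, and H9-C5 stands at 40% of its change in bond order. On average the four forming and breaking bonds stand at 39% of their change in bond order. The blind forecast that the transition state would be early holds: this is an early transition state.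

Energies remain, and they need a common convention. The setting, unless another is named: electronic energy, ωB97X-D/def2-TZVP//B3LYP-D3(BJ)/def2-SVP, the gas phase, with a barrier measured from the separated molecules. Over the whole step, the calculation gives a reaction energy of -30.4 kcal/mol at ωB97X-D/def2-TZVP//B3LYP-D3(BJ)/def2-SVP in the gas phase, in electronic energy, between the separate, relaxed molecules of the two sides.

What does it cost to bring each partner into its saddle-point shape? The electronic distortion energy of partner A at B3LYP-D3(BJ)/def2-SVP in the gas phase, 27.4 kcal/mol, is larger than that of partner B, 9.3 kcal/mol. Against that stands an electronic interaction energy of -31.0 kcal/mol between the two distorted partners at the transition state at B3LYP-D3(BJ)/def2-SVP in the gas phase.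

How high is the barrier? One set of structures, the saddle point and the minima on both sides as optimised at B3LYP-D3(BJ)/def2-SVP, gives a barrier in electronic energy above the separated molecules in the gas phase of 5.6 kcal/mol at B3LYP-D3(BJ)/def2-SVP, 15.0 kcal/mol at B3LYP/6-31G(d), 10.7 kcal/mol at M06-2X/6-31G(d), 12.1 kcal/mol at M06-2X/def2-TZVP and 11.5 kcal/mol at ωB97X-D/def2-TZVP. The blind forecast of 12.0 kcal/mol for the barrier in electronic energy above the separated molecules at ωB97X-D/def2-TZVP//B3LYP-D3(BJ)/def2-SVP in the gas phase proved 0.5 kcal/mol too high, which counts as a hit.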